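`CO[c:4]1[cH:1][cH:8]o[cH:2]1.C[N:6]=[O:9]>>CO[C:4]1=[CH:1][C@@H:8]2O[C@H:2]1[N:6](C)[O:9]2`

`Br[c:4]1[cH:1][cH:8]o[cH:2]1.C[N:6]=[O:9]>>C[N:6]1[C@@H:2]2O[C@@H:8]([CH:1]=[C:4]2Br)[O:9]1`

As drawn, from left to right, either reaction is a hetero-Diels-Alder reaction of a diene with a heterodienophile.

The single change between the methoxy member and the bromo member is the group on C4: a methoxy group in the one, a bromine atom in the other. Each diene is a furan ring in which the ring oxygen is bonded to C2 and C8, and the carbon chain C2, C4, C1, C8 carries the two drawn double bonds, with C2 and C8 as its ends. The heterodienophile in both members is nitrosomethane, in which N6 bears a methyl group and is double-bonded to O9. C2-N6 forms and C8-O9 forms in the same step, and as drawn no bond breaks. C2-C4 and C1-C8 each drop to a single bond, C4-C1 rises to a double bond, and N6-O9 drops to a single bond. The varied group sits on C4, which forms no new bond to the heterodienophile and stands directly next to C2, the atom that bonds to N6. Each product is a bridged bicycle with C2 and C8 as bridgeheads, linked by the ring oxygen, by C4 and C1, and by N6 and O9. The new six-membered ring runs through C2, C4, C1, C8, O9 and N6, and the varied group stays on C4.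

Either member's barrier starts from the separated molecules; every barrier below is computed at B3LYP-D3(BJ)/def2-SVP in the gas phase; no lower barrier is named where the two lie within 1.0 kcal/mol; no structure is optimised anew for the other kind of energy: geometries and harmonic frequencies are those of B3LYP-D3(BJ)/def2-SVP; zero-point-corrected means that the zero-point energy of the harmonic vibrations is added to the electronic energy. Each member's transition state is the exo one; the endo paths are not compared here. In electronic energy one finds a barrier of 12.1 kcal/mol for the methoxy member and of 14.7 kcal/mol for the bromo member: the two lie 2.6 kcal/mol apart, and the methoxy member has the lower barrier. In the zero-point-corrected energy the barrier is 14.0 kcal/mol for the methoxy member and 16.6 kcal/mol for the bromo member; between the two lies a gap of 2.6 kcal/mol, the methoxy member being the lower. From electronic energy to the zero-point-corrected energy the methoxy member's barrier moves by +1.9 kcal/mol and the bromo member's by +1.9 kcal/mol; the gap, the bromo member's barrier less the methoxy member's, stays at +2.6 kcal/mol: unchanged to the tenth. For the 509 pairs counted in this class, which 516 reactions make up, a gap moves by 0.2 kcal/mol in the median where a barrier moves by 2.1 kcal/mol (sizes alone), and by 0.4 kcal/mol or less in eight pairs of ten; among the 357 pairs with a called gap in electronic energy the order is the same in the zero-point-corrected energy for 344, the other way round for none and too close to call for 13; this pair is one of those counted. Turning to a further pair of the class, the gap in the zero-point-corrected energy is estimated as the gap in electronic energy, plus or minus 0.4 kcal/mol in eight cases of ten; against a gap's 0.2 kcal/mol, a barrier's own median move is 2.1 kcal/mol: twice as much or more; how true the harmonic treatment is lies outside these numbers. Here the gap moves by 0.0 kcal/mol, which is within the allowance of 0.4 kcal/mol; the methoxy member has the lower barrier in electronic energy and in the zero-point-corrected energy alike: the order holds.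

How often such an estimate holds was counted on some computed cases of the class; for further cases it may hold less often.

Outside that comparison, on the same geometries, the more reliable ωB97M-V/def2-TZVP gives electronic barriers of 18.6 kcal/mol for the methoxy member and 22.4 kcal/mol for the bromo member.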